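Picture the forecaster looking at the two reactants, `OC[CH:8]=[O:9]` and `C[CH2:6][OH:7]`, beside the product `C[CH2:6][O:9][CH:8](CO)[OH:7]`. The forecaster thought at once that this was an unusual way for an alcohol and an aldehyde to join. What do the drawings themselves say? Read them with me. In the reactants O7 sits on C6 and O9 is double-bonded to C8. In the product O7 sits on C8 and O9 sits on C6. So C8-O7 forms, O9-C6 forms and C6-O7 breaks, and C8-O9 drops to a single bond. The reacting atoms C8, O7, C6 and O9 make a ring of four atoms at the transition state.

How did the reasoning go from there? The forecaster reasoned that breaking a bond between oxygen and a saturated carbon would be costly. It reasoned that this carbon had nothing to help the oxygen leave and could not invert easily inside so small a ring. The forecaster pictured the ethyl group as a cation-like bridge between the two oxygens. It thought that the hydroxymethyl group on the aldehyde would give no real help, and that the methyl group of the alcohol would help only slightly. A very high barrier was therefore expected. The forecaster judged that such a barrier would dwarf the energy released, so it concluded that the transition state would be central. On the lengths, the forecaster argued that the bond forming at the trigonal aldehyde carbon should be the shorter of the two new bonds. The bond from the carbonyl oxygen to the migrating carbon should, it thought, be the longer one.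

Now you turn to the calculation, geometry to begin with. The saddle point shows C8-O7 at 1.51 Å and O9-C6 at 2.31 Å and C6-O7 at 2.10 Å at the transition state. Which of the two contacts around C6 is the tighter one? The calculation finds that C6-O7 at the transition state, 2.10 Å, is shorter than O9-C6, 2.31 Å.

How far has each bond changed? A word on terms: by bond order is meant the Wiberg bond order in the IAO basis, by charge the IAO charge, at B3LYP-D3(BJ)/def2-SVP on the data set's geometries. The calculation gives a bond order of 0.77 for C8-O7 at the transition state and a bond order of 0.36 for O9-C6. For the breaking bond it gives a bond order of 0.35 for C6-O7, and for the carbonyl bond a bond order of 1.24 for C8-O9. As shares of the whole change: C8-O7 has made 77% of its change in bond order, and O9-C6 has made 38% of its change in bond order. For the third bond, C6-O7 has made 65% of its change in bond order. Averaged, the three forming and breaking bonds have made 60% of their change in bond order on average. The calculation also gives a synchronicity of 0.82 at the transition state. And the ethyl carbon, what charge does it carry? The calculation puts -0.03 e on C6 at the transition state, with -0.61 e on O9 and -0.49 e on O7.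

Now you need the energies, and a convention for them: energies are given in electronic energy at B3LYP-D3/TZVP in the gas phase, unless something else is named, and a barrier is counted from the separate reactants, each as the data set optimised it on its own. The RGD1 data set reports no path followed from this saddle point at a DFT level; it assigned the saddle point to this reaction with a trained classifier; the energies, at B3LYP-D3/TZVP, are the set's own, and the bond orders and charges are ours, at B3LYP-D3(BJ)/def2-SVP on the set's geometries. The calculation gives a barrier in electronic energy at B3LYP-D3/TZVP in the gas phase (above the separate reactants, each as the data set optimised it on its own) that comes to 61.2 kcal/mol. For the two sides it gives a -10.7 kcal/mol reaction energy in electronic energy at B3LYP-D3/TZVP in the gas phase (between the molecules of the two sides, each as the data set optimised it on its own). For the way back it gives a 71.8 kcal/mol reverse barrier in electronic energy at B3LYP-D3/TZVP in the gas phase (above the product as the data set optimised it on its own).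

That leaves the verdicts, item by item. On the height: the blind forecast of 58.0 kcal/mol for the barrier in electronic energy at B3LYP-D3/TZVP in the gas phase (above the separate reactants, each as the data set optimised it on its own) was 3.2 kcal/mol too low. On the bond to the aldehyde carbon: the blind forecast of 1.95 Å for C8-O7 at the transition state was 0.44 Å too long. On the bond to the ethyl carbon: the forecast of 2.15 Å for O9-C6 was 0.16 Å too short. On the look of the saddle point: the blind forecast that the transition state would be central does not hold: the transition state is late.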